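Question: for the rearrangement `CN(C)[C:1](=[CH2:3])[O:5][CH2:4]/[CH:7]=[CH:2]/C1CC1>>CN(C)[C:1]([CH2:3][C@H:2](C1CC1)[CH:7]=[CH2:4])=[O:5]`, how high is the barrier, and how does the number differ between the levels of theory applied to it?

Two sigma bonds carry the change. C3-C2 forms, and O5-C4 breaks. Around them the drawn double bonds change places. C1-O5 rises to a double bond and C4-C7 rises to a double bond. C3-C1 drops to a single bond and C7-C2 drops to a single bond. The reactant `[CH2:3]=[C:1]([O:5][CH2:4]/[CH:7]=[CH:2]/C1CC1)N(C)C` holds the dimethylamino group on C1 and the cyclopropyl group on C2. The product `[CH2:4]=[CH:7][C@H:2]([CH2:3][C:1](=[O:5])N(C)C)C1CC1` is an amide whose carbonyl group is C1 with O5, and its C2 is a stereocentre bearing the cyclopropyl group and the vinyl group made of C7 and C4. At the saddle point the reacting atoms form a ring of six atoms, and its shape is a chair.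

The saddle point and the minima on both sides were optimised at B3LYP-D3(BJ)/def2-SVP, and every other level is a single point on those structures. What does the climb cost at the geometry's own level, and what does each other level make of it? The convention comes first: barriers are counted from the reactant at its lowest located minimum; unless something else is named they are given in electronic energy, in the gas phase, at B3LYP-D3(BJ)/def2-SVP. For the geometry's own level the calculation finds a 19.7 kcal/mol barrier in electronic energy above the reactant at its lowest located minimum at B3LYP-D3(BJ)/def2-SVP in the gas phase. The step ends with a reaction energy in electronic energy between the separate, relaxed molecules of the two sides at B3LYP-D3(BJ)/def2-SVP in the gas phase that comes to -30.6 kcal/mol.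

Now the other levels, one name at a time. The next answer is a 25.1 kcal/mol barrier in electronic energy above the reactant at its lowest located minimum at M06-2X/6-311+G(d,p)//B3LYP-D3(BJ)/def2-SVP in the gas phase. As for the shift, set against B3LYP-D3(BJ)/def2-SVP, M06-2X/6-311+G(d,p)//B3LYP-D3(BJ)/def2-SVP raises the barrier, counted from the reactant at its lowest located minimum, by 5.4 kcal/mol, both in electronic energy in the gas phase. Here the two sides are separated by a reaction energy in electronic energy between the separate, relaxed molecules of the two sides at M06-2X/6-311+G(d,p)//B3LYP-D3(BJ)/def2-SVP in the gas phase that comes to -29.6 kcal/mol.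

What comes of the same name with the other basis set? The single points yield a 26.4 kcal/mol barrier in electronic energy above the reactant at its lowest located minimum at M06-2X/def2-TZVP//B3LYP-D3(BJ)/def2-SVP in the gas phase. In comparison, set against B3LYP-D3(BJ)/def2-SVP, M06-2X/def2-TZVP//B3LYP-D3(BJ)/def2-SVP raises the barrier, counted from the reactant at its lowest located minimum, by 6.7 kcal/mol, both in electronic energy in the gas phase. Alongside stands a reaction energy in electronic energy between the separate, relaxed molecules of the two sides at M06-2X/def2-TZVP//B3LYP-D3(BJ)/def2-SVP in the gas phase that comes to -27.8 kcal/mol.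

Two levels remain. One of them returns a 24.2 kcal/mol barrier in electronic energy above the reactant at its lowest located minimum at ωB97X-D/6-311+G(d,p)//B3LYP-D3(BJ)/def2-SVP in the gas phase. For it, set against B3LYP-D3(BJ)/def2-SVP, ωB97X-D/6-311+G(d,p)//B3LYP-D3(BJ)/def2-SVP raises the barrier, counted from the reactant at its lowest located minimum, by 4.5 kcal/mol, both in electronic energy in the gas phase. It comes with a reaction energy in electronic energy between the separate, relaxed molecules of the two sides at ωB97X-D/6-311+G(d,p)//B3LYP-D3(BJ)/def2-SVP in the gas phase that comes to -32.9 kcal/mol.

The remaining level has a 25.3 kcal/mol barrier in electronic energy above the reactant at its lowest located minimum at ωB97M-V/def2-TZVP//B3LYP-D3(BJ)/def2-SVP in the gas phase. Its companion is a reaction energy in electronic energy between the separate, relaxed molecules of the two sides at ωB97M-V/def2-TZVP//B3LYP-D3(BJ)/def2-SVP in the gas phase that comes to -30.6 kcal/mol. Finally, set against B3LYP-D3(BJ)/def2-SVP, ωB97M-V/def2-TZVP//B3LYP-D3(BJ)/def2-SVP raises the barrier, counted from the reactant at its lowest located minimum, by 5.6 kcal/mol, both in electronic energy in the gas phase.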